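A: Start from `[H]/N=[C:1]1\C[CH:4]=[CH:7][CH:5]1O`. It is a five-membered carbon ring. C1 carries the imine nitrogen outside the ring, C5 next to it carries the hydroxyl group, and C4 and C7 share the ring's double bond. A methylene group joins C1 to C4 on the other side.

B: And the product?

A: `[H]/N=[C:1]1\C[CH:4]1/[CH:7]=[CH:5]\O`. C5-C1 breaks and C1-C4 forms, so C1, the methylene carbon and C4 make a three-membered ring. C7-C4 drops to a single bond. C5-C7 rises to a double bond, which leaves the hydroxyl group on an alkene carbon outside the small ring.

B: The four reacting atoms are C1, C4, C7 and C5, then. C1 moves from one end of a three-carbon unit to the other. What would one expect from the drawing alone?

A: The forecaster reasoned that C5-C1 would be the weakest link, since cutting it should leave an allyl-type fragment over C4, C7 and C5 and a radical centre at C1, the imine carbon. It expected the stretching of that bond to come first and the closure of C4 onto C1 to come only afterwards. The forecaster pictured two stages on a single path, with breaking expected up to the saddle point and forming expected on the way down.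

B: And the position of the saddle point?

A: The forecaster thought the small ring would make the product much the poorer side in energy. It expected a late transition state on those grounds. The forecaster judged that the barrier should exceed that energy gap plus the cost of a biradical-like geometry.

B: Then walk the path. Conventions before anything else.

A: For everything that comes, the level is B3LYP-D3(BJ)/def2-SVP in the gas phase and the energies are given in electronic energy, unless something else is named; a barrier is counted from the minimum at the reactant end of the path. Also, bond orders are Wiberg bond orders in the IAO basis.

B: Where do C1, C4 and C5 stand at the start of the stretch?

A: Look at the two distances from C1: at 2% of the stretch of the path in which the bonds change the electronic energy at B3LYP-D3(BJ)/def2-SVP in the gas phase is 33.3 kcal/mol above the minimum at the reactant end of the path, with C1-C4 at 2.17 Å (bond order 0.05), C5-C1 at 1.62 Å (0.89).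

B: Next I want the region around the top, with the same two distances side by side.

A: There, at 51% of that stretch the energy is 90.3 kcal/mol, with C1-C4 at 1.91 Å (bond order 0.26), C5-C1 at 2.11 Å (0.31).

B: How high is the top itself?

A: The path's own level yields a barrier in electronic energy above the minimum at the reactant end of the path at B3LYP-D3(BJ)/def2-SVP in the gas phase that comes to 90.7 kcal/mol. On the same geometries the second level has a barrier in electronic energy above the minimum at the reactant end of the path at ωB97M-V/def2-TZVP//B3LYP-D3(BJ)/def2-SVP in the gas phase that comes to 95.2 kcal/mol.

B: Set that against the height named beforehand.

A: The blind forecast of 56.0 kcal/mol for the barrier in electronic energy above the minimum at the reactant end of the path at B3LYP-D3(BJ)/def2-SVP in the gas phase was 34.7 kcal/mol too low.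

B: Now the sequence of the two bonds at C1.

A: The blind forecast that C5-C1 would change before C1-C4 along the path holds: along the path C5-C1 changes before C1-C4.

B: Does that sequence split the path?

A: On the shape of the path, the forecast that the path would run in two stages does not hold: along the path the bonds change in one stage.

B: One question is left, the place of the saddle point.

A: The forecast that the transition state would be late does not hold: judged by how far the bond changes have come, the transition state is central.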